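The bonds to be made in `[CH:8]#[N+:9][CH2-:2].C/[N:1]=[CH:5]/CC(F)(F)F>>C[N:1]1[CH2:2][N:9]=[CH:8][C@@H:5]1CC(F)(F)F` are C8-C5 and C2-N1. As drawn, from left to right, this step is a 1,3-dipolar cycloaddition of a nitrile ylide to an imine. On the left stands the ylide, a chain of three heavy atoms: C8 carries one hydrogen and is triply bonded to N9, which bears the formal positive charge, and N9 is singly bonded to C2, a methylene carbon with the formal negative charge. The imine has a double bond between N1 and C5. N1 carries a methyl group; C5 carries one hydrogen and a trifluoroethyl group, whose methylene carbon stands between C5 and the trifluoromethyl group. On the right stands one molecule with no formal charges, and it contains a five-membered ring. Its ring atoms are N1, C2, N9, C8 and C5, in that sequence. Nothing is broken outright in the drawing; two multiple bonds each lose one bond instead. C5-N1 drops to a single bond, and the triple bond of the ylide becomes a double bond in the ring. C5, now bonded to N1, C8, hydrogen and the trifluoroethyl group, is a stereocentre, and the drawing gives it one configuration. Reaction energies are differences between the separate, relaxed molecules of the two sides; only the level of the energy changes: the geometries are those of B3LYP-D3(BJ)/def2-SVP; the energies are electronic, in the gas phase. At B3LYP/def2-SVP this step's reaction energy is -55.2 kcal/mol; at B3LYP-D3(BJ)/def2-SVP it is -61.6 kcal/mol: a shift of -6.4 kcal/mol. Over 45 counted steps of this class, shifts run from -8.8 kcal/mol to -5.6 kcal/mol in eight cases of ten, with a median of -6.8 kcal/mol; this step is among those counted and lies inside that span. Given a further step of the class, its reaction energy at B3LYP/def2-SVP less 6.8 kcal/mol stands for the one at B3LYP-D3(BJ)/def2-SVP, usually to within 2.0 kcal/mol, as far as that span reaches from the median; it is the shift's spread that the margin measures: how near either level comes to the true value is another matter. Worked on this step, -55.2 kcal/mol less 6.8 kcal/mol makes -62.0 kcal/mol; at B3LYP-D3(BJ)/def2-SVP the calculation gives -61.6 kcal/mol; the difference, 0.4 kcal/mol, is inside the margin.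

How often such an estimate holds was counted on some computed cases of the class; for further cases it may hold less often.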